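`c1ccc([N-:4][N+:8]#[CH:7])cc1.Fc1cc(F)cc([C:6]#[N:5])c1`

What happens to the barrier of this ring closure when the 3,5-difluorophenyl group on C6 gives way to a propyl group?

I start with the drawings. The 3,5-difluorophenyl member is `c1ccc([N-:4][N+:8]#[CH:7])cc1.Fc1cc(F)cc([C:6]#[N:5])c1>>Fc1cc(F)cc(-[c:6]2[n:4](-c3ccccc3)[n:8][cH:7][n:5]2)c1`. The propyl member is `c1ccc([N-:4][N+:8]#[CH:7])cc1.CCC[C:6]#[N:5]>>CCC[c:6]1[n:4](-c2ccccc2)[n:8][cH:7][n:5]1`. Both share the partner `c1ccc([N-:4][N+:8]#[CH:7])cc1`. I read it atom by atom: a phenyl ring on N4, which carries the negative charge, then N8 with the positive charge, then the terminal carbon C7. The other partner is a cyano compound, with C6 and N5 as its two reacting atoms. Two bonds form, C7-N5 and N4-C6. The ring in the product holds five atoms: C6, N4, N8, C7 and N5.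

Now I place the change. The varied group is bonded directly to C6. C6 is an atom that takes on a new bond in this step. N5 is its neighbour, and N5 takes on the other new bond.

That leaves me four questions. Does the barrier move, and which way? Does N4-C6 respond at the transition state? Does C7-N5, one atom further off, respond too? Does the end of the path shift? I commit to nothing yet and take them in turn.

The barrier needs energies. What follows is electronic energy at ωB97M-V/def2-TZVP on geometries from B3LYP-D3(BJ)/def2-SVP in the gas phase, with each barrier counted from the separated molecules, wherever nothing else is named. For the exchange on C6, the calculation has it that going from the 3,5-difluorophenyl member to the propyl member raises the barrier in electronic energy above the separated molecules at ωB97M-V/def2-TZVP//B3LYP-D3(BJ)/def2-SVP in the gas phase by 1.1 kcal/mol, from 7.2 kcal/mol to 8.3 kcal/mol.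

Next I look at the saddle point of each member. The group stands on C6. The next bond to ask about is N4-C6. How long is it in each member? N4-C6 at the transition state of the propyl member, 2.43 Å, is longer than that bond at the transition state of the 3,5-difluorophenyl member, 2.39 Å.

Then I set the two new bonds beside each other, one member at a time. N4-C6 at the transition state of the 3,5-difluorophenyl member, 2.39 Å, is longer than C7-N5, 2.06 Å. N4-C6 at the transition state of the propyl member, 2.43 Å, is longer than C7-N5, 2.05 Å.

By bond order is meant the Wiberg bond order in the IAO basis, at B3LYP-D3(BJ)/def2-SVP. How far has each new bond come, and what of the length of C7-N5 across the pair? The two members are about the same in the C7-N5 distance, the share of its change in bond order that C7-N5 has made and the share of its change in bond order that N4-C6 has made, all at the transition state.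

Where on the path does the saddle point stand? The transition state is early in both members.

I move on to the end of the path, the drawn products. The reaction energy in electronic energy between the separate, relaxed molecules of the two sides at ωB97M-V/def2-TZVP//B3LYP-D3(BJ)/def2-SVP in the gas phase for the propyl member, -80.8 kcal/mol, is higher than that for the 3,5-difluorophenyl member, -83.6 kcal/mol.

One look remains, at the pair of barriers from the method that built the geometries. The barrier in electronic energy above the separated molecules at B3LYP-D3(BJ)/def2-SVP in the gas phase for the propyl member, 5.3 kcal/mol, is higher than that for the 3,5-difluorophenyl member, 3.3 kcal/mol.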